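`[H]/N=[C:7](\[C:6](=O)O)[CH2:2][C:9](=O)C#C`

Notes to self, straight off the drawing: the reacting carbons lie along one chain, with an imine nitrogen and a carboxylic acid group on C7, a ketone oxygen and an ethynyl group on C9, and the methylene C2 between those two carbons. The reaction as drawn: `[H]/N=[C:7](\[C:6](=O)O)[CH2:2][C:9](=O)C#C>>N=[C:7]=[CH2:2].C#C[C:9](=O)[C:6](=O)O`. The bonds that change in this step: a carbon-carbon bond forms, two carbon-carbon bonds break and a carbon-carbon single bond becomes a double bond; the members of its class, steps that start from one molecule, drawn from two public data sets and recomputed here, share this pattern. In the steps of one class the same bonds change and the same ones share an atom; the members have at most 10 non-hydrogen atoms.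

The reactant `[H]/N=[C:7](/[CH2:2][C:9](=O)C#C)[C:6](=O)O` is a single open chain of six carbons, running from the acid carbon C6 through the imine carbon C7 and the methylene C2 to the ketone carbon C9, and on into the two alkyne carbons. Three links of that chain take part: C6-C7, C2-C7 and C2-C9. The fourth bond on my list, C6-C9, joins the acid carbon to the ketone carbon, and these two carbons are separated by C7 and C2 in the reactant. In this step C2-C9 breaks, C6-C7 breaks and C6-C9 forms, while C2-C7 rises to a double bond. At the saddle point the reacting atoms C2, C7, C6 and C9 form a ring of four atoms.

One molecule gives two. The first product, `[CH2:2]=[C:7]=N`, is a ketenimine: C7 now has two neighbours, C2 and the nitrogen, with a double bond to each, and C2 is a methylene end. The second, `C#C[C:9](=O)[C:6](=O)O`, is an alpha-keto acid with C6-C9 as its new bond: C9 now bears the acid carbon C6 along with its ketone oxygen and ethynyl group, and C6 now bears C9 in place of C7.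

In this class one molecule passes through the saddle point; level, geometries and harmonic frequencies: B3LYP-D3(BJ)/def2-SVP; an ideal gas, 298.15 K, 1 atm; barriers count from the minimum at the reactant end of the path. To the electronic barrier are added the changes in zero-point energy and thermal enthalpy and the entropy term, which is minus the temperature times the change in entropy. In free energy the barrier of this step reads 82.1 kcal/mol, in electronic energy 86.8 kcal/mol: they differ by the correction, -4.7 kcal/mol. A lone molecule gives up neither its translation nor much of its rotation on the way up, so the entropy term stays small: -0.5 kcal/mol. Over 406 counted steps of the class: a median correction of -2.1 kcal/mol, -3.5 kcal/mol to -1.0 kcal/mol for four in five; this step's correction lies under that range. The rule to carry over: electronic barrier less 2.1 kcal/mol gives the barrier in free energy, within 1.4 kcal/mol for at least four in five counted steps. Here: 86.8 kcal/mol less 2.1 kcal/mol leaves 84.7 kcal/mol, against 82.1 kcal/mol computed: 2.6 kcal/mol apart, outside the margin.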